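Which bonds have to be made and broken in `Fc1co[c:5]([N:4]=[N+:7]=[N-:1])[n:2]1>>Fc1co[c:5]2[n:4][n:7][n:1][n:2]12`?

As drawn, from left to right, this step is an azide-tetrazole ring closure.

N2-N1 is the one new bond. The drawing shows no bond lost between any two atoms.

What stands on each side? On the left is one molecule: a five-membered ring of three carbons, one oxygen and one nitrogen, carrying a fluorine and an open azide chain. On the right is again one molecule, in which two five-membered rings share a bond.

Where does the new bond close? The chain runs from C5 through N4 and N7 to N1, its free end, and N1 binds the ring nitrogen N2.

How do the drawn bonds at C5 differ? Written with alternating single and double bonds, C5-N2 drops to a single bond and C5-N4 rises to a double bond.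

What else sits at the reacting atoms? The formal plus charge on N7 and the formal minus charge on N1 are gone on the right. The ring oxygen is bonded to C5, and the fluorine-bearing carbon is bonded to N2.

Each reaction energy is the difference between the reactant and the product, each at its lowest located minimum: what the product side has, less what the reactant side has; the class is one in which one molecule becomes another; a single level serves throughout, B3LYP-D3(BJ)/def2-SVP in the gas phase, for geometries and harmonic frequencies too.

This step has an electronic reaction energy of 23.0 kcal/mol; with zero-point energy it stands at 23.6 kcal/mol: a correction of +0.6 kcal/mol.

Every vibration keeps some energy even at absolute zero, its zero-point energy; the number of molecules stays the same, so no free motion is traded for vibration: the correction comes from vibrations that have grown stiffer or softer.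

Class aside, over 14,077 computed steps in which one molecule becomes another, none larger than 26 non-hydrogen atoms, around a median of 0.0 kcal/mol, four in five of the corrections lie from -0.9 kcal/mol to +1.8 kcal/mol; where no class is known, nothing is added to the electronic reaction energy; keep a margin of 1.8 kcal/mol.

In this class by itself 401 steps are counted: a median correction of +1.0 kcal/mol, with four in five from +0.9 kcal/mol to +1.7 kcal/mol; the step told here stands under that range.

The reaction energy with zero-point energy of a further step of this class is estimated by its electronic reaction energy plus 1.0 kcal/mol, the margin being 0.7 kcal/mol, that range's farthest reach from its median; it is the correction's spread that the margin measures: how accurate the reaction energy is at this level is another matter.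

Here the rule by the count of molecules leaves 23.0 kcal/mol as it stands, and the calculation gives 23.6 kcal/mol: a gap of 0.6 kcal/mol, inside that rule's margin of 1.8 kcal/mol.

The class's rule yields 23.0 kcal/mol plus 1.0 kcal/mol, that is 24.0 kcal/mol, and leaves 0.4 kcal/mol to the computed 23.6 kcal/mol: inside the class's margin of 0.7 kcal/mol; the nearer estimate is the class's; a step beyond the end of the class's range that lies nearer the median can still lie inside the class's margin, which is that range's longer side.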